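Let us start with what hangs on the reacting atoms as drawn. On the left of the board sits `[H]/[N:6]=[C:2](\C)N`: C2 carries a methyl group and an amino group, and it is double-bonded to N6, which bears one hydrogen. Beside it sits `[H]/N=[CH:5]/[N:9](N)N`: C5 carries one hydrogen and is double-bonded to an imine nitrogen, and its single bond goes to N9, which carries two amino groups. Written as one line, the step is `[H]/[N:6]=[C:2](\C)N.[H]/N=[CH:5]/[N:9](N)N>>[H]/N=[CH:5]/[C:2](C)(N)[NH:6][N:9](N)N`. We read across the arrow. Two bonds form, C2-C5 and N6-N9. One bond breaks, N9-C5. C2-N6 drops to a single bond. The imine nitrogen stays on C5. On the right, C2 bears a methyl group, an amino group, C5 and N6, and N9 sits on N6 with its two amino groups. At the transition state the reacting atoms C2, C5, N9 and N6 form a ring of four atoms.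

Let us hear what a forecaster made of these drawings. The forecaster pictured the double bond of C2 and N6 inserting into the bond between C5 and N9. It reasoned that such a thermal rearrangement should be costly without strong polar assistance. The forecaster thought a weak nitrogen-nitrogen bond would give the product no obvious advantage. It expected the step to be uphill, and it concluded that the transition state should lie late. The forecaster expected the carbon-carbon contact to come first. It reasoned that nitrogen lone pairs could support a partly zwitterionic arrangement with C2 leaning toward C5. N9 should detach and swing to N6 only once C2-C5 had substantially formed. The forecaster concluded that the path should run in two stages, carbon-carbon bonding and then the nitrogen migration.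

Now we turn to the calculation and walk the path from the reactant end. Barriers are counted from the complex of the two partners; unless something else is named they are given in electronic energy, in the gas phase, at B3LYP-D3(BJ)/def2-SVP. The bond orders are of Wiberg's kind, in the IAO basis. We keep three contacts on the board: C2-C5, N6-N9 and N9-C5. Where does the transition state lie? The transition state lies at 41% of the stretch of the path in which the bonds change. We mark that place on the path and look at the atoms of the ring there. At 41% of the stretch of the path in which the bonds change the electronic energy at B3LYP-D3(BJ)/def2-SVP in the gas phase is 88.9 kcal/mol above the complex of the two partners, with C2-C5 at 1.75 Å (bond order 0.65), N6-N9 at 1.96 Å (0.47), N9-C5 at 1.58 Å (0.79). For the step as a whole we get an 88.9 kcal/mol barrier in electronic energy above the complex of the two partners at B3LYP-D3(BJ)/def2-SVP in the gas phase. Beside it stands a 93.8 kcal/mol barrier in electronic energy above the complex of the two partners at ωB97M-V/def2-TZVP//B3LYP-D3(BJ)/def2-SVP in the gas phase. As for the height, the blind forecast of 48.0 kcal/mol for the barrier in electronic energy above the complex of the two partners at B3LYP-D3(BJ)/def2-SVP in the gas phase lies 40.9 kcal/mol under the calculated value. The next question concerns the character of that structure. The blind forecast that the transition state would be late does not hold: judged by how far the bond changes have come, the transition state is central.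

Do the bonds change together or one after the other? Let us put C2-C5 beside N9-C5. C2-C5 reaches half of its change at 34% of the stretch of the path in which the bonds change. N9-C5 reaches half of its change at 55% of that stretch. And the new nitrogen-nitrogen contact? N6-N9 reaches half of its change at 41% of that stretch. On the sequence of the carbon contacts, the blind forecast that C2-C5 would change before N9-C5 along the path holds: along the path N9-C5 lags behind C2-C5. What of the overall shape of the path? The forecast that the path would run in two stages does not hold: the path runs in one stage.

We move the marker along the stretch and look again at the same three contacts. At 99% of the stretch of the path in which the bonds change the electronic energy at B3LYP-D3(BJ)/def2-SVP in the gas phase is 52.5 kcal/mol above the complex of the two partners, with C2-C5 at 1.55 Å (bond order 0.93), N6-N9 at 1.46 Å (0.94), N9-C5 at 2.10 Å (0.19). The point at 99% of that stretch is not the path's end: its energy stands 13.7 kcal/mol above the minimum at the product end of the path. The calculation gives a reaction energy of 38.8 kcal/mol in electronic energy between the minima at the two ends of the path at B3LYP-D3(BJ)/def2-SVP in the gas phase.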